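The question: what happens along the path of the step `CO/[CH:8]=[CH:3]/COC/[CH:2]=[CH:1]/[CH:7]=[CH:6]/C>>CO[C@H:8]1[C@H:6](C)[CH:7]=[CH:1][C@@H:2]2COC[C@@H:3]21`, and how high is its barrier?

C8 carries the methoxy group and is doubly bonded to C3. C3 carries a methylene group, which leads through the ether oxygen and a second methylene group to C2. C2 is doubly bonded to C1, C1 is singly bonded to C7, and C7 is doubly bonded to C6, which carries a methyl group. C6-C8 and C2-C3 are the two bonds that form. C8-C3 drops to a single bond, C7-C1 rises to a double bond, and C6-C7 and C1-C2 drop to single bonds. As drawn, the product holds a six-membered carbon ring fused to a five-membered ring that contains the oxygen.

As drawn, from left to right, this step is an intramolecular Diels-Alder reaction.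

The forecaster reasoned that both new bonds would arise in one event through a single transition state, giving a path of one stage. The forecaster judged the electronic pairing poor. It expected the methoxy donor on C8 and the plain alkyl-substituted diene to offer no strong match. The forecaster expected a barrier above that of a typical activated intermolecular case. The forecaster reasoned that the nucleophilic character of the enol ether would sit on C3. It argued, mistakenly, that C6-C8 would join the two more substituted ends, when in fact C2, C3, C6 and C8 are equally substituted. It thought the short tether would hold C2 and C3 close. The forecaster concluded that C2-C3 should form earlier and that C6-C8 should lag. The forecaster pictured bond formation roughly midway at the transition state, so it judged the position central.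

Now for the calculation. Unless something else is named, barriers are counted from the minimum at the reactant end of the path and given in electronic energy, in the gas phase, at B3LYP-D3(BJ)/def2-SVP. Charges are IAO charges and bond orders are Wiberg bond orders in the IAO basis. The blind forecast that the path would run in one stage holds: the path has a single stage.

Where does the transition state lie? The transition state is reached at 46% of the stretch of the path in which the bonds change. The bonds to read there are C6-C8 and C2-C3. 46% into the stretch of the path in which the bonds change, the electronic energy at B3LYP-D3(BJ)/def2-SVP in the gas phase stands at 24.1 kcal/mol above the minimum at the reactant end of the path; C6-C8 is 2.29 Å long (bond order 0.34), C2-C3 is 2.14 Å long (0.42). The blind forecast that the transition state would be central does not hold: at the transition state the two forming bonds stand, on average, at 39% of their change in bond order; under 40% counts as early and over 60% as late, so it is early; the per cent of the stretch measures something else, the place on the way.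

The barrier of the step comes to a 29.6 kcal/mol barrier at ωB97M-V/def2-TZVP//B3LYP-D3(BJ)/def2-SVP in the gas phase, in electronic energy, above the minimum at the reactant end of the path. Beside it stands a 24.1 kcal/mol barrier at B3LYP-D3(BJ)/def2-SVP in the gas phase, in electronic energy, above the minimum at the reactant end of the path. The blind forecast of 27.0 kcal/mol for the barrier in electronic energy above the minimum at the reactant end of the path at B3LYP-D3(BJ)/def2-SVP in the gas phase proved 2.9 kcal/mol too high.

Do C6-C8 and C2-C3 change together or one after the other? The blind forecast that C2-C3 would change before C6-C8 along the path has the numbers leaning its way: they put C2-C3 ahead, though not by enough on every measure for a firm call.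

Then the same two bonds, C6-C8 and C2-C3, are read again. 75% into the stretch of the path in which the bonds change, the electronic energy at B3LYP-D3(BJ)/def2-SVP in the gas phase stands at 7.9 kcal/mol above the minimum at the reactant end of the path; C6-C8 is 1.98 Å long (bond order 0.73), C2-C3 is 1.83 Å long (0.82). At 75% of that stretch the path is not yet at its end: the energy there lies 39.7 kcal/mol above the minimum at the product end of the path. The step has a reaction energy of -31.8 kcal/mol at B3LYP-D3(BJ)/def2-SVP in the gas phase, in electronic energy, between the minima at the two ends of the path.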